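`CCCC[C:7]1([Cl:5])[N:1]=[N:6]1>>CCCC[C:7][Cl:5].[N:1]#[N:6]`

`FC(F)(F)OC[C:7]1([Cl:5])[N:1]=[N:6]1>>FC(F)(F)OC[C:7][Cl:5].[N:1]#[N:6]`

One class holds both reactions shown: taken from left to right as drawn, either one is a loss of dinitrogen from a diazirine to a carbene.

One swap separates the two structures: the propyl member carries a propyl group where the trifluoromethoxy member carries a trifluoromethoxy group. On both sides of each arrow, that group stands on the methylene carbon bonded to C7, one atom removed from C7 and, on the left-hand side only, two from N1 and N6. It is on none of the atoms whose bonds change. Left-hand side, each member: one molecule, with C7, N1 and N6 closed into a three-membered ring, and Cl5 and the side chain both on C7. Right-hand side, each member: two separate molecules. One is dinitrogen, made of N1 and N6. The other is the carbene, where C7 holds two substituents, Cl5 and the side chain. The bonds that are gone are the same in both members: C7-N1 and C7-N6 break, and with them the ring opens up and the nitrogen pair leaves C7. No new bond links atoms that were unbonded on the left. What the right-hand side has and the left-hand side lacks is a third bond between N1 and N6, drawn double on the left and triple on the right.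

The structures of reactants and products were optimised once, at B3LYP-D3(BJ)/def2-SVP, and both levels use them; only the level changes; the reaction energies stay electronic and in the gas phase; which member has the lower, that is the more negative, reaction energy is said only for differences above 1.0 kcal/mol; one definition serves both members: right-hand side less left-hand side, taken between the separate, relaxed molecules of the two sides.

For the reaction energy at B3LYP-D3(BJ)/def2-SVP the calculation returns 15.3 kcal/mol for the propyl member and 11.7 kcal/mol for the trifluoromethoxy member: a difference of 3.6 kcal/mol, and the trifluoromethoxy member lies lower.

At B3LYP-D3(BJ)/def2-TZVP, 7.4 kcal/mol is computed as the reaction energy of the propyl member, 3.6 kcal/mol as that of the trifluoromethoxy member: a difference of 3.8 kcal/mol, and the trifluoromethoxy member lies lower.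

The difference, the trifluoromethoxy member's reaction energy less the propyl member's, is itself a reaction energy: that of a formal exchange, the trifluoromethoxy member's reaction run forwards and the propyl member's run backwards.

Putting B3LYP-D3(BJ)/def2-TZVP in place of B3LYP-D3(BJ)/def2-SVP shifts the propyl member's reaction energy by -7.9 kcal/mol and the trifluoromethoxy member's by -8.1 kcal/mol; the difference between the two changes by 0.2 kcal/mol, from -3.6 kcal/mol to -3.8 kcal/mol.

From 78 reactions of this class 102 pairs were formed and counted: a reaction energy shifts by 7.7 kcal/mol in the median, a difference by 0.4 kcal/mol (sizes only); eight in ten differences change by 0.8 kcal/mol at most; ranking is possible at B3LYP-D3(BJ)/def2-SVP for 64 pairs: at B3LYP-D3(BJ)/def2-TZVP the ranking comes out the same in 55, opposite in none, too close to call in 9; this pair was itself counted.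

Given a further pair from this class, take the difference as it stands at B3LYP-D3(BJ)/def2-SVP and use that value at B3LYP-D3(BJ)/def2-TZVP: eight pairs out of ten stay within 0.8 kcal/mol; of the 64 ranked pairs the ranking survives in 55; one reaction energy alone shifts by 7.7 kcal/mol in the median, at least double the 0.4 kcal/mol of a difference; the accuracy of either level is not what these counts test.

In this pair the difference changes by 0.2 kcal/mol, within the rule's 0.8 kcal/mol; at B3LYP-D3(BJ)/def2-SVP as at B3LYP-D3(BJ)/def2-TZVP, the lower reaction energy belongs to the trifluoromethoxy member.

How often such an estimate holds was counted on some computed cases of the class; for further cases it may hold less often.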